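The fork first: one starting structure, `Cl[C]Cc1ccco1`, and two ways out of it that go by different names. With labels, the Z-alkene path is `c1coc([CH2:7][C:4][Cl:1])c1>>c1coc(/[CH:7]=[CH:4]\[Cl:1])c1` and the E-alkene path is `Cl[C:4][CH2:7]c1ccco1>>Cl/[CH:4]=[CH:7]/c1ccco1`. Note for later: H7, C7 and C4 are the same atoms in both drawings, even though the two strings write the atoms in a different order.

Reading the reactant: C4 is bonded to two atoms, Cl1 and C7, and carries no hydrogen. C7 carries two hydrogens, one of them H7, and is joined to the furan ring at the ring carbon next to the oxygen. The ring has five atoms, one of them oxygen, and no drawn bond in it changes on either path.

Both paths do the same bond work. H7-C7 breaks, H7-C4 forms, and C7-C4 rises to a double bond. H7 moves across to the neighbouring carbon, and the other hydrogen on C7 stays where it is. Cl1 stays on C4 and the ring stays on C7 throughout, as drawn. The list of bonds that form and break gives no fork, then; the fork lies in the name of the alkene. In the Z-alkene, Cl1 on C4 and the ring on C7 stand on the same side of the new double bond. In the E-alkene they stand on opposite sides. Every atom has the same neighbours in the two products, and they differ in the arrangement about C7-C4 alone.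

What is open? How high is the barrier on each path, counted from the one shared reactant? Do the two barriers lie far enough apart to name one path? How do the two products compare in energy?

One convention to fix before any energy: energies are given in electronic energy at ωB97M-V/def2-TZVP//B3LYP-D3(BJ)/def2-SVP in the gas phase, unless something else is named, and a barrier is counted from the reactant at its lowest located minimum. Both paths start from the same structure, and their barriers now go side by side: the barrier in electronic energy above the reactant at its lowest located minimum at ωB97M-V/def2-TZVP//B3LYP-D3(BJ)/def2-SVP in the gas phase on the E-alkene path, 8.6 kcal/mol, and that on the Z-alkene path, 8.0 kcal/mol, are about the same. Put as a gap, the barrier in electronic energy above the reactant at its lowest located minimum at ωB97M-V/def2-TZVP//B3LYP-D3(BJ)/def2-SVP in the gas phase of the Z-alkene path and that of the E-alkene path lie 0.6 kcal/mol apart, which counts as about the same. Does that gap name a path? The Z-alkene path and the E-alkene path lie too close to name a winner.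

Now the saddle points themselves. For what comes next, bond orders are Wiberg bond orders in the IAO basis, at B3LYP-D3(BJ)/def2-SVP. How far have H7-C7 and H7-C4 changed at each transition state, and do the two paths part there? The two paths are about the same in the mean share of their change in bond order that the two forming and breaking bonds have made, the share of its change in bond order that H7-C4 has made, the share of its change in bond order that H7-C7 has made and the synchronicity, all at the transition state.

Next the products, the two alkenes as drawn above, each set against the shared reactant. The reaction energy in electronic energy between the separate, relaxed molecules of the two sides at ωB97M-V/def2-TZVP//B3LYP-D3(BJ)/def2-SVP in the gas phase on the E-alkene path, -61.7 kcal/mol, and that on the Z-alkene path, -61.6 kcal/mol, are about the same.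

One more pair of barrier values belongs in these notes, to keep beside the first pair. The barrier in electronic energy above the reactant at its lowest located minimum at B3LYP-D3(BJ)/def2-SVP in the gas phase on the E-alkene path, 8.3 kcal/mol, is higher than that on the Z-alkene path, 6.4 kcal/mol.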